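Look at the groups on the reacting atoms in `C1[CH:1]C[C@H]2C[C@](C#N)(c3ccc(OC)c(c3)OC(C)C)C[C@H]21.[CH:9](=[CH2:7])C(=O)OC>>C1[C@H]2C[C@@](C#N)(C[C@H]2C[C@@H:1]1[CH2:7][CH:9]C(=O)OC)c1cc(c(cc1)OC)OC(C)C`. C1 is a ring carbon of the substrate: it bears one hydrogen and stands between two methylene groups. The cyano group and the aryl ring share one carbon of the other five-membered ring. In the methyl acrylate, C7 is the methylene end of the alkene, and C9 carries the ester group.

Which bonds change? One new bond is drawn, C1-C7, and C7-C9 drops to a single bond. In the product the radical sits on C9, beside the ester group. The drawing shows an addition of a carbon radical to an alkene that carries an acceptor group.

What could one foresee from these structures? The forecaster reasoned that an alkyl radical at C1 would be nucleophilic and that the electron-poor acrylate would take it at C7. The forecaster thought that the cyano group and the aryl ring would exert little electronic influence on C1. The forecaster expected an early transition state with a long forming bond. The forecaster reasoned that the acrylate would first gain attraction by lying against the aryl ring or the cyano group. It reasoned that this attraction would be partly lost when the alkene moves to the radical centre, so the barrier should be larger than the intrinsic one.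

How long is the forming bond at the saddle point? The optimised structure shows C1-C7 of length 2.32 Å at the saddle point. The guess of 2.31 Å for C1-C7 proved 0.01 Å too short. The new bond measures a C1-C7 distance of 1.55 Å in the path's last minimum. For the alkene bond, the calculation returns C7-C9 at 1.33 Å in the path's first minimum, a C7-C9 distance of 1.35 Å at the saddle point and a C7-C9 distance of 1.48 Å at the path's product end.

How high does the barrier lie? Energies come in here, and the measure is gas-phase electronic energy, from the two partners' complex. Energies and coordinates come from OrbMol v2, which is a neural network potential. The climb comes out as a barrier of 7.5 kcal/mol. The blind forecast of 7.5 kcal/mol for the barrier turned out right to the printed digit. One conformer and arrangement of the partners was followed, and a lower one is not ruled out.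

Where does the step finish? The calculation closes it with a reaction energy of -23.6 kcal/mol from one end of the path to the other. The potential was fitted to ωB97M-V with def2-TZVPD.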